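Which bonds have to be made, and which broken, in `Br[C:4]#[N+:1][O-:7].C/[CH:6]=[N:9]/c1ccccc1>>C[C@@H:6]1[O:7][N:1]=[C:4](Br)[N:9]1c1ccccc1`?

As drawn, from left to right, this step is a 1,3-dipolar cycloaddition of a nitrile oxide to an imine.

Two bonds are new: C4-N9 and O7-C6. None is broken outright: every atom keeps the neighbours it has in the reactants.

What does each molecule bring to these bonds? One molecule, the nitrile oxide, is the chain C4, N1, O7, with a bromine atom on C4. C4 is triply bonded to N1, N1 carries a formal positive charge, and O7 carries a formal negative charge. The other molecule is an imine, drawn as the E isomer. Its double bond joins C6 to N9. C6 bears a methyl group and a hydrogen, and N9 bears a phenyl group.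

Which end of one molecule meets which end of the other? C4, the carbon that bears the bromine, takes N9 as its new partner, and O7 takes C6. At the saddle point the reacting atoms form a ring of five atoms: C4, N1, O7, C6 and N9.

What becomes of the multiple bonds? C4-N1 drops to a double bond. N9-C6 drops to a single bond. O7-N1 is drawn as a single bond on both sides of the arrow, and the formal charges on N1 and O7 are absent from the product.

What is new in the product? It holds a five-membered ring, with the bromine on C4 and the phenyl group on N9. C6, which bears the methyl group, a hydrogen, O7 and N9, is a stereocentre, drawn as one enantiomer.

On geometries from B3LYP-D3(BJ)/def2-SVP throughout: electronic energies in the gas phase, with barriers from the separated molecules. -8.7 kcal/mol: by so much this step's barrier moves from B3LYP/def2-SVP, 11.6 kcal/mol, to B3LYP-D3(BJ)/def2-SVP, 2.9 kcal/mol. Among the 66 steps of its class computed alike the median move is -7.9 kcal/mol; between -9.1 kcal/mol and -5.9 kcal/mol lie eight of ten: this step lies inside that span. The barrier at B3LYP/def2-SVP with the class's median added came within 2.0 kcal/mol of the barrier at B3LYP-D3(BJ)/def2-SVP in eight of ten or more of these steps: allow for as much on a next step of the class. For this step the sum is 3.7 kcal/mol and the barrier at B3LYP-D3(BJ)/def2-SVP 2.9 kcal/mol: 0.8 kcal/mol apart, within the allowance; without the median added the miss is 8.7 kcal/mol; this step is one of the 66 steps counted.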